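`c1ccc([C:1](=[O:7])[N-:2][N+:8]#[C:5]c2ccncc2)cc1`

Which bonds change in this step, and how high is its barrier?

A phenyl ring sits on C1 and a pyridine ring sits on C5, as the drawing shows: `c1ccc([C:1](=[O:7])[N-:2][N+:8]#[C:5]c2ccncc2)cc1>>c1ccc(-[c:1]2[o:7][c:5](-c3ccncc3)[n:8][n:2]2)cc1`. The step drawn here, read from left to right, is a ring closure of an N-acyl nitrile imine to a 1,3,4-oxadiazole.

Take the reactant atom by atom. C1 is a carbonyl carbon: it carries the phenyl ring, a double bond to O7 and a single bond to N2. N2 bears the formal negative charge and has no hydrogen. Next to it stands N8, which bears the formal positive charge and is joined by a triple bond to C5. C5 carries the pyridine ring, attached through the ring carbon opposite the pyridine nitrogen. The two formal charges sit on neighbouring nitrogens, and the molecule has no net charge. Read along the chain, the atoms run O7, C1, N2, N8, C5, with O7 and C5 at its two ends.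

Now the changes. One bond forms: C5-O7 joins the two ends of the chain. Nothing breaks as drawn. The other three changes are changes of bond order. C1-O7 drops to a single bond. N2-C1 rises to a double bond. C5-N8, drawn triple in the reactant, is a double bond in the Kekulé form of the product. The nitrogen-nitrogen link stays in place. What is new in the product is a five-membered ring in which O7 stands between C1 and C5 and the two nitrogens stand side by side; C1 bears the phenyl ring, C5 bears the pyridine ring, and the formal charges are gone.

Both barriers are electronic energies in the gas phase, counted from the reactant at its lowest located minimum, on geometries from B3LYP-D3(BJ)/def2-SVP. -0.2 kcal/mol: by so much this step's barrier moves from B3LYP-D3(BJ)/def2-SVP, 6.3 kcal/mol, to B3LYP-D3(BJ)/def2-TZVP, 6.1 kcal/mol. Over 97 steps of the class, computed alike, that change has a median of -0.2 kcal/mol; its middle eight tenths run from -0.9 kcal/mol to -0.1 kcal/mol: this step lies inside that span. The class's median move, -0.2 kcal/mol, is small: what counts on a next step of this class computed alike is the allowance: the barrier at B3LYP-D3(BJ)/def2-SVP with the median added came within 0.7 kcal/mol of the barrier at B3LYP-D3(BJ)/def2-TZVP in eight of ten or more of these steps. On this step itself 6.3 kcal/mol with the median added gives 6.1 kcal/mol, 0.0 kcal/mol from the 6.1 kcal/mol at B3LYP-D3(BJ)/def2-TZVP: within that allowance; without the median added the miss is 0.2 kcal/mol; this step is one of the 97 steps counted.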